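A: Take the ring of `O=[C:6]1[CH2:7][C:2](C(F)F)=[C:4](Cl)[CH2:3][O:8]1` as drawn. A difluoromethyl group sits on C2, a chlorine sits on C4, and those two carbons share the ring double bond. C7 is a methylene between C2 and the carbonyl carbon C6, and C3 is a methylene between C4 and the ring oxygen O8.

B: Where does it go?

A: The step as drawn is `O=[C:6]1[CH2:7][C:2](C(F)F)=[C:4](Cl)[CH2:3][O:8]1>>O=[C:6]=[O:8].FC(F)[C:2](=[CH2:7])[C:4](Cl)=[CH2:3]`. C7-C6 and C3-O8 break, C7-C2 and C4-C3 rise to a double bond, C2-C4 drops to a single bond, and O8-C6 rises to a double bond.

B: As drawn, from left to right, this step is a retro-hetero-Diels-Alder loss of carbon dioxide from a 3,6-dihydro-2-pyranone to a diene.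

A: The forecaster reasoned that two strong single bonds must be largely broken before carbon dioxide and the diene are formed. It reasoned that the cyclic transition state would recover only part of that cost. The forecaster judged the chlorine and the difluoromethyl group to be near-spectators.

B: And the balance of the whole step?

A: The forecaster reasoned that one carbon-carbon and one carbon-oxygen single bond would be traded for a new carbon-carbon pi bond and the second pi bond of carbon dioxide. It argued that the ester group would also lose its stabilisation. It expected that balance to sit close to neutral and modestly uphill in electronic energy.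

B: How high is the saddle point, then?

A: First the convention: unless something else is named, an energy here is an electronic energy at ωB97M-V/def2-TZVP on geometries from B3LYP-D3(BJ)/def2-SVP in the gas phase, and a barrier is counted from the reactant at its lowest located minimum. The calculation has a 51.6 kcal/mol barrier in electronic energy above the reactant at its lowest located minimum at ωB97M-V/def2-TZVP//B3LYP-D3(BJ)/def2-SVP in the gas phase. The blind forecast of 45.0 kcal/mol for the barrier in electronic energy above the reactant at its lowest located minimum at ωB97M-V/def2-TZVP//B3LYP-D3(BJ)/def2-SVP in the gas phase lies 6.6 kcal/mol under the calculated value.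

B: The reactant end of the path is a starting point of its own. What does a count from there give?

A: That start yields a 51.6 kcal/mol barrier in electronic energy above the minimum at the reactant end of the path at ωB97M-V/def2-TZVP//B3LYP-D3(BJ)/def2-SVP in the gas phase.

B: And other levels on the same structures?

A: On the geometries optimised at B3LYP-D3(BJ)/def2-SVP, the saddle point's and those of the minima on both sides, the barrier in electronic energy above the reactant at its lowest located minimum in the gas phase comes to 46.0 kcal/mol at B3LYP-D3(BJ)/def2-SVP, 44.7 kcal/mol at B3LYP-D3(BJ)/6-31G(d), 50.1 kcal/mol at ωB97X-D/6-311+G(d,p), 51.2 kcal/mol at ωB97X-D/def2-TZVP and 51.6 kcal/mol at ωB97M-V/def2-TZVP.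

B: What are the shifts against the level of the geometries?

A: To begin, set against B3LYP-D3(BJ)/def2-SVP, B3LYP-D3(BJ)/6-31G(d)//B3LYP-D3(BJ)/def2-SVP lowers the barrier, counted from the reactant at its lowest located minimum, by 1.3 kcal/mol, both in electronic energy in the gas phase. The next comparison runs the other way: set against B3LYP-D3(BJ)/def2-SVP, ωB97X-D/6-311+G(d,p)//B3LYP-D3(BJ)/def2-SVP raises the barrier, counted from the reactant at its lowest located minimum, by 4.0 kcal/mol, both in electronic energy in the gas phase. The third reads alike in direction: set against B3LYP-D3(BJ)/def2-SVP, ωB97X-D/def2-TZVP//B3LYP-D3(BJ)/def2-SVP raises the barrier, counted from the reactant at its lowest located minimum, by 5.2 kcal/mol, both in electronic energy in the gas phase.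

B: Where does the step lead?

A: It ends at a reaction energy of -0.1 kcal/mol in electronic energy between the minima at the two ends of the path at ωB97M-V/def2-TZVP//B3LYP-D3(BJ)/def2-SVP in the gas phase. Beside that stands a reaction energy of -0.4 kcal/mol in electronic energy between the minima at the two ends of the path at B3LYP-D3(BJ)/def2-SVP in the gas phase.

B: And once carbon dioxide and the diene stand apart?

A: There the calculation arrives at a reaction energy of 1.7 kcal/mol in electronic energy between the separate, relaxed molecules of the two sides at ωB97M-V/def2-TZVP//B3LYP-D3(BJ)/def2-SVP in the gas phase. The blind forecast of 7.0 kcal/mol for the reaction energy in electronic energy between the separate, relaxed molecules of the two sides at ωB97M-V/def2-TZVP//B3LYP-D3(BJ)/def2-SVP in the gas phase lies 5.3 kcal/mol over the calculated value.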